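What does the transition state of `O=S(=O)(c1ccccc1)[N:9]=[N+:2]=[N-:5].C[C:7]([N+](=O)[O-])=[CH2:8]>>C[C@:7]1([N+](=O)[O-])[N:9](S(=O)(=O)c2ccccc2)[N:2]=[N:5][CH2:8]1` look like, and how high is its barrier?

The forecaster's first thought on seeing these structures was that the nitro group should make C8 strongly electrophilic. Before we follow that thought, let us read the drawing together, atom by atom.

Partner A is `[N-:5]=[N+:2]=[N:9]S(=O)(=O)c1ccccc1`, which bears N2, N5 and N9, and partner B is `[CH2:8]=[C:7](C)[N+](=O)[O-]`, which bears C7 and C8. As drawn, from left to right, this step is a 1,3-dipolar cycloaddition of an azide to an alkene.

In partner A the sulfonyl group hangs on N9, and N5 is the terminal nitrogen of the chain of three. In partner B the methyl and nitro groups both sit on C7, while C8 is the bare methylene end. Two bonds form, N9-C7 and N5-C8, and the drawn product has a ring of five atoms: C7, N9, N2, N5 and C8. N9-N2 and C7-C8 each drop to a single bond. Nothing breaks outright in the drawing.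

Now back to the forecaster. It mistook N5 for the more nucleophilic end, which in an azide is the substituted nitrogen, here N9, and so reasoned that N5 would reach for C8. The forecaster expected N5-C8 to be fairly well developed at the transition state. It thought the sulfonyl group would drain electron density from N9 and leave it a poor nucleophile toward C7. The forecaster pictured C7 as shielded by its methyl and nitro groups. N9-C7 should therefore stay long at the transition state.

Then the energy. The forecaster argued that both partners would be electron-poor and that their frontier orbitals should match poorly. It expected the polarization of partner B and the sulfonyl group of partner A to help somewhat. From that the forecaster inferred a value for the barrier above the reactant complex. As for the look of the transition state, the forecaster reasoned that one bond would be well advanced while the other would have barely begun. It concluded that the transition state should stand centrally along the path.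

Now to the calculation, one item at a time. Along the path the bonds change in one stage.

Take N9-C7 on its own. The path ends at the ring with an N9-C7 distance of 1.44 Å at the product end of the path, and the optimised saddle point has an N9-C7 distance of 2.14 Å at the transition state. The forecast of 2.50 Å for N9-C7 came out 0.36 Å too long.

The bond to the methylene end comes next. The path closes on an N5-C8 distance of 1.47 Å at the product end of the path, and the saddle point stands at an N5-C8 distance of 2.03 Å at the transition state. The forecast of 2.05 Å for N5-C8 came out 0.02 Å too long, which counts as a hit.

A second measure is needed now. By bond order is meant the Wiberg bond order in the IAO basis, by charge the IAO charge, at B3LYP-D3(BJ)/def2-SVP. At the saddle point the calculation has an N9-C7 bond order of 0.30 at the transition state and an N5-C8 bond order of 0.43. Inside the partners the bonds stand at an N9-N2 bond order of 1.40, a C7-C8 bond order of 1.46 and an N5-N2 bond order of 2.08. Measured against the whole path, N9-C7 has made 30% of its change in bond order, and N5-C8 has made 43% of its change in bond order. The two forming bonds have made 36% of their change in bond order on average, and the calculation has a synchronicity of 0.82 at the transition state. The blind forecast that the transition state would be central does not hold: the saddle point is early.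

Charge is the next question. Between the two partners, partner B has given up 0.06 e of charge at the transition state, and partner A has taken up 0.06 e of charge at the transition state.

Energies come into it now. The level is ωB97M-V/def2-TZVP//B3LYP-D3(BJ)/def2-SVP in the gas phase and the energies are given in electronic energy, unless something else is named; a barrier is counted from the complex of the two partners. Partner A has the HOMO of partner A at -7.8 eV at B3LYP-D3(BJ)/def2-SVP and the LUMO of partner A at -2.2 eV at B3LYP-D3(BJ)/def2-SVP. Partner B has the HOMO of partner B at -8.1 eV at B3LYP-D3(BJ)/def2-SVP and the LUMO of partner B at -2.5 eV at B3LYP-D3(BJ)/def2-SVP. Across the two partners, the gap from the HOMO of partner B to the LUMO of partner A at B3LYP-D3(BJ)/def2-SVP, 5.8 eV, is larger than the gap from the HOMO of partner A to the LUMO of partner B at B3LYP-D3(BJ)/def2-SVP, 5.3 eV.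

What does it cost to bring the partners into their saddle-point shapes? The electronic distortion energy of partner B at B3LYP-D3(BJ)/def2-SVP in the gas phase, 9.0 kcal/mol, is smaller than that of partner A, 26.2 kcal/mol. The 26.2 kcal/mol of electronic energy to distort partner A, the 9.0 kcal/mol of electronic energy to distort partner B and the electronic interaction energy of -25.0 kcal/mol between them add up to the barrier of 10.2 kcal/mol in electronic energy above the separated molecules at B3LYP-D3(BJ)/def2-SVP in the gas phase.

Over the full path the calculation has a reaction energy of -22.5 kcal/mol in electronic energy between the minima at the two ends of the path at ωB97M-V/def2-TZVP//B3LYP-D3(BJ)/def2-SVP in the gas phase. The climb from the complex comes out as a 25.5 kcal/mol barrier in electronic energy above the complex of the two partners at ωB97M-V/def2-TZVP//B3LYP-D3(BJ)/def2-SVP in the gas phase. The blind forecast of 20.0 kcal/mol for the barrier in electronic energy above the complex of the two partners at ωB97M-V/def2-TZVP//B3LYP-D3(BJ)/def2-SVP in the gas phase came out 5.5 kcal/mol too low.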